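`N#[C:2]/[C:1](N)=[N:9]\[OH:3]`

O3-C2 has to be made, and C1-C2 and O3-N9 have to be broken, in the reaction `N#[C:2]/[C:1](N)=[N:9]\[OH:3]>>N[C:1]#[N:9].N#[C:2][OH:3]`. The starting material `N#[C:2]/[C:1](N)=[N:9]\[OH:3]` has one carbon, C1, holding three partners: the amino group, the cyano carbon C2 and, through a double bond, N9. N9 in turn holds the hydroxyl oxygen O3. On the right of the arrow, C1 and N9 are still joined in `N[C:1]#[N:9]`, and the amino group is still on C1. C1-N9 rises from the double bond drawn in the reactant to the triple bond drawn in the product. The cyano carbon has left C1 and now carries O3 in `N#[C:2][OH:3]`. C2 keeps its triple bond to the cyano nitrogen on both sides of the arrow, and the hydrogen on O3 stays on O3 in the drawing. The hydroxyl group has to travel from N9 to C2 as one unit. The reacting atoms O3, C2, C1 and N9 form a ring of four atoms at the transition state.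

For the climb, barriers are counted from the minimum at the reactant end of the path; unless something else is named they are given in electronic energy, in the gas phase, at B3LYP-D3(BJ)/def2-SVP. For the bonds, the bond orders are of Wiberg's kind, in the IAO basis and the charges are IAO charges.

Look at O3 and its distance to C2: at 24% of the stretch of the path in which the bonds change the electronic energy at B3LYP-D3(BJ)/def2-SVP in the gas phase is 42.1 kcal/mol above the minimum at the reactant end of the path, with O3-C2 at 1.78 Å (bond order 0.30), C1-C2 at 1.46 Å (1.00), O3-N9 at 1.67 Å (0.89).

Where does the transition state lie? The transition state lies at 43% of the stretch of the path in which the bonds change.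

How high does this reaction have to climb? The climb comes out as a barrier of 58.2 kcal/mol in electronic energy above the minimum at the reactant end of the path at B3LYP-D3(BJ)/def2-SVP in the gas phase. A second method of calculation gives a barrier of 63.1 kcal/mol in electronic energy above the minimum at the reactant end of the path at ωB97M-V/def2-TZVP//B3LYP-D3(BJ)/def2-SVP in the gas phase.

How far have the bond changes come at that point? Judged by how far the bond changes have come at the transition state, 39% on average (under 40% early, over 60% late), the transition state is early; the per cent of the stretch says where it lies on the way, which is another measure.

Three bonds carry the story: O3-C2, O3-N9 and C1-C2. Do they change together or one after the other? Along the path O3-C2 changes before C1-C2, and along the path O3-N9 changes before C1-C2.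

How does C1-C2 stand against the other two bonds at the transition state? At the transition state, O3-C2 is further along than C1-C2, and at the transition state, C1-C2 is less advanced than O3-N9.

The path has a single stage.

Beyond the transition state, look at C1-C2, the link between the two carbons, and at O3-N9 beside it: at 75% of the stretch of the path in which the bonds change the electronic energy at B3LYP-D3(BJ)/def2-SVP in the gas phase is 36.0 kcal/mol above the minimum at the reactant end of the path, with O3-C2 at 1.34 Å (bond order 1.05), C1-C2 at 1.79 Å (0.46), O3-N9 at 2.23 Å (0.09).

At 75% of that stretch the path is not yet at its end: the energy there lies 59.7 kcal/mol above the minimum at the product end of the path. The calculation finds a -23.7 kcal/mol reaction energy in electronic energy between the minima at the two ends of the path at B3LYP-D3(BJ)/def2-SVP in the gas phase.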